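`CC(C)(C(F)(F)F)[C:6]#[CH:8].C1CO[BH:4]O1>>CC(C)(C(F)(F)F)[C:6](=[CH2:8])[B:4]1OCCO1`

`COC(=O)OC(C)(C)[C:6]#[CH:8].C1CO[BH:4]O1>>COC(=O)OC(C)(C)[C:6](=[CH2:8])[B:4]1OCCO1`

The two reactions drawn here belong to one class: read from left to right, each is a hydroboration of an alkyne by a free monomeric borane, boron and hydrogen adding to one side over four centres.

The single change between the two structures is one group on the alkyne partner. In the trifluoromethyl member, the group is a carbon bearing three fluorines. In the methoxycarbonyloxy member, it is an oxygen bonded to a carbonyl carbon, which in turn carries a methoxy group. In both members, this group is bonded to a quaternary carbon that also bears two methyl groups, and the quaternary carbon is bonded to C6. The changed group therefore stands on the atom next to a reacting atom, one bond away from C6. Each alkyne is terminal: C6 is triple-bonded to C8, and C8 carries one hydrogen. The other molecule is the same in both reactions, a cyclic borane with a five-membered ring of boron, two oxygens and two carbons. Its boron, B4, carries one hydrogen, H4. In both reactions, the C6-B4 bond forms, the C8-H4 bond forms, and the B4-H4 bond breaks, while C6-C8 drops to a double bond. Each product is an alkene. Its C6 bears the intact boron ring and the quaternary carbon with its changed group, and its C8 is a methylene end.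

For either member a barrier is the height above the separated molecules; the geometries come from B3LYP-D3(BJ)/def2-SVP for both levels; a gap is called only where it is larger than 1.0 kcal/mol; every barrier below is an electronic energy in the gas phase. At B3LYP-D3(BJ)/def2-SVP the calculation gives 29.6 kcal/mol for the trifluoromethyl member and 25.3 kcal/mol for the methoxycarbonyloxy member: the methoxycarbonyloxy member has the lower barrier, by 4.3 kcal/mol. The trifluoromethyl member comes to a barrier of 35.8 kcal/mol at B3LYP-D3(BJ)/def2-TZVP, the methoxycarbonyloxy member to one of 33.4 kcal/mol: the methoxycarbonyloxy member has the lower barrier, by 2.4 kcal/mol. The change from B3LYP-D3(BJ)/def2-SVP to B3LYP-D3(BJ)/def2-TZVP moves the trifluoromethyl member's barrier by +6.2 kcal/mol and the methoxycarbonyloxy member's by +8.1 kcal/mol: the gap (the methoxycarbonyloxy member's barrier less the trifluoromethyl member's) goes from -4.3 kcal/mol to -2.4 kcal/mol and so moves by 1.9 kcal/mol. Across 38 counted pairs of 43 reactions in this class, a barrier's move has a median size of 5.4 kcal/mol, a gap's move one of 0.5 kcal/mol, and eight of ten gaps move by no more than 0.8 kcal/mol; where the gap is called at B3LYP-D3(BJ)/def2-SVP, in 31 pairs, the order holds at B3LYP-D3(BJ)/def2-TZVP in 31, turns in none and is too close to call in none; this pair is among those counted. As for a further pair of this class, the gap at B3LYP-D3(BJ)/def2-TZVP is usually found within 0.8 kcal/mol of the gap at B3LYP-D3(BJ)/def2-SVP; a single barrier is another matter: its median move, 5.4 kcal/mol, is at least twice the gap's, 0.5 kcal/mol; none of these numbers says how accurate either level is. The gap of this pair moves by 1.9 kcal/mol, which lies beyond the 0.8 kcal/mol that covers eight cases of ten; the order of the two holds, with the methoxycarbonyloxy member the lower at B3LYP-D3(BJ)/def2-SVP as at B3LYP-D3(BJ)/def2-TZVP.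

How often such an estimate holds was counted on some computed cases of the class; for further cases it may hold less often.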